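`O=[C:9]=[CH:8]Cl.CO[C:4](C)=[C:2]=O`

Which bonds must be made between C8, C2, C9 and C4, and which must give way, in `O=[C:9]=[CH:8]Cl.CO[C:4](C)=[C:2]=O>>CO[C@@:4]1(C)[C:9](=O)[C@H:8](Cl)[C:2]1=O`?

As drawn, from left to right, this step is a [2+2] cycloaddition of two ketenes to a cyclobutane-1,3-dione.

What is new on the product side? Two bonds: C8-C2 forms and C9-C4 forms. Each of them joins a carbon of one reactant to a carbon of the other.

What gives way? Nothing is severed outright, and every atom of both reactants stands in the one product. C8-C9 drops to a single bond, and C4-C2 drops to a single bond.

What are the two reactants? One is the ketene `O=[C:9]=[CH:8]Cl`, in which C9 bears the oxygen and C8 carries chlorine and hydrogen. The other is the ketene `CO[C:4](C)=[C:2]=O`, in which C2 bears the oxygen and C4 carries a methoxy group and a methyl group.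

What is the product? It is the single molecule `CO[C@:4]1(C)[C:2](=O)[C@@H:8](Cl)[C:9]1=O`, whose ring consists of four carbon atoms. C2 and C9 are its two carbonyl carbons, linked through C4 on one side of the ring and through C8 on the other.

Where does the product have stereocentres? C4 and C8 are stereocentres only in the cis/trans sense, and each is drawn with a defined configuration.

Everything here is at B3LYP-D3(BJ)/def2-SVP in the gas phase, the geometries and harmonic frequencies too; the two reaction energies told here are taken between the separate, relaxed molecules of the two sides, as the product side's energy less the reactant side's; the class is one in which two molecules become one; each species counts as an ideal gas at 1 atm, 298.15 K.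

A correction of +16.9 kcal/mol leads from this step's reaction energy of -39.0 kcal/mol in electronic energy to -22.1 kcal/mol in free energy.

Two molecules end as one, so free motion has turned into vibration: the entropy term alone comes to +14.4 kcal/mol; zero-point energy and thermal enthalpy make up the other +2.5 kcal/mol of the correction.

Class aside, over 22,021 computed steps in which two molecules become one, none larger than 28 non-hydrogen atoms, the correction has a median of +18.1 kcal/mol, and four in five lie between +16.1 kcal/mol and +19.7 kcal/mol; where no class is known, add 18.1 kcal/mol to the electronic reaction energy and keep a margin of 2.0 kcal/mol. That margin comes from the classes counted, most of them cycloadditions, and does not hold for every class: many steps that join two molecules add only about 15 kcal/mol.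

+16.6 kcal/mol is the median correction of 52 counted steps of this one class; four in five of them lie from +15.8 kcal/mol to +17.3 kcal/mol; this step's own correction lies inside that range.

The finer rule puts the reaction energy in free energy of a further step of the class at its electronic reaction energy plus 16.6 kcal/mol, margin 0.8 kcal/mol, as far as that range reaches from the median; such a margin covers the correction alone and says nothing of how accurate either reaction energy is.

Worked on this step, the rule by the count of molecules gives -20.9 kcal/mol; computed: -22.1 kcal/mol; 1.2 kcal/mol apart, inside the count's margin of 2.0 kcal/mol.

With the class's median instead, -39.0 kcal/mol plus 16.6 kcal/mol makes -22.4 kcal/mol, 0.3 kcal/mol away from the computed -22.1 kcal/mol, inside the class's margin of 0.8 kcal/mol; the nearer estimate is the class's.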